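`C[C:9]#[C:4][C:7]1([O:1][S:8]C)CCC1`

Exam question: how high is the barrier of this step at each level of theory, and what does each change of level do to it?

At the saddle point the bonds change in a ring of five atoms, C9, C4, C7, O1 and S8, in the step `C[C:9]#[C:4][C:7]1([O:1][S:8]C)CCC1>>C[C:9](=[C:4]=[C:7]1CCC1)[S@:8](C)=[O:1]`. In the reactant, C7 belongs to a ring of four carbons and carries O1, which is bonded to S8, and S8 bears a methyl group. C7 also carries C4, which is joined by a triple bond to C9, and C9 bears a methyl group. Reading the two sides, C9-S8 forms and C7-O1 breaks. C4-C7 rises to a double bond and O1-S8 rises to a double bond, while C9-C4 is drawn triple on the left and double on the right. The step drawn here, read from left to right, is a [2,3]-sigmatropic rearrangement of a propargylic sulfenate to an allenyl sulfoxide.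

The saddle point and the minima on both sides were optimised at B3LYP-D3(BJ)/def2-SVP, and every other level here is a single point on those geometries. What does each other level do to the barrier? How high is the barrier at each of them? And what is the reaction energy at each?

Energies are given in electronic energy at B3LYP-D3(BJ)/def2-SVP in the gas phase and a barrier is counted from the reactant at its lowest located minimum, unless something else is named.

The dispersion term comes first: at B3LYP-D3(BJ)/def2-SVP, in electronic energy, the D3(BJ) dispersion term lowers the barrier, counted from the reactant at its lowest located minimum, by 1.7 kcal/mol. Then comes a level with another basis set: in electronic energy in the gas phase, the change from B3LYP-D3(BJ)/def2-SVP to B3LYP/6-31G(d)//B3LYP-D3(BJ)/def2-SVP moves the barrier, counted from the reactant at its lowest located minimum, by 0.4 kcal/mol: the two values count as about the same (this shift includes the effect of dropping the dispersion correction). A third basis set is next: in electronic energy in the gas phase, the change from B3LYP-D3(BJ)/def2-SVP to B3LYP-D3(BJ)/def2-TZVP//B3LYP-D3(BJ)/def2-SVP lowers the barrier, counted from the reactant at its lowest located minimum, by 5.8 kcal/mol. A different functional on the basis set of the geometry's level comes after that: in electronic energy in the gas phase, the change from B3LYP-D3(BJ)/def2-SVP to PBE0-D3(BJ)/def2-SVP//B3LYP-D3(BJ)/def2-SVP raises the barrier, counted from the reactant at its lowest located minimum, by 1.3 kcal/mol. The remaining level differs in both functional and basis set: in electronic energy in the gas phase, the change from B3LYP-D3(BJ)/def2-SVP to M06-2X/6-31G(d)//B3LYP-D3(BJ)/def2-SVP raises the barrier, counted from the reactant at its lowest located minimum, by 8.6 kcal/mol.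

Now the barriers themselves, in the same order of levels. The step starts from a 23.1 kcal/mol barrier at B3LYP-D3(BJ)/def2-SVP in the gas phase, in electronic energy, above the reactant at its lowest located minimum. Next in line stands a 24.8 kcal/mol barrier at B3LYP/def2-SVP//B3LYP-D3(BJ)/def2-SVP in the gas phase, in electronic energy, above the reactant at its lowest located minimum. Then comes a 23.5 kcal/mol barrier at B3LYP/6-31G(d)//B3LYP-D3(BJ)/def2-SVP in the gas phase, in electronic energy, above the reactant at its lowest located minimum. The third basis set brings a 17.3 kcal/mol barrier at B3LYP-D3(BJ)/def2-TZVP//B3LYP-D3(BJ)/def2-SVP in the gas phase, in electronic energy, above the reactant at its lowest located minimum. The different functional brings a 24.4 kcal/mol barrier at PBE0-D3(BJ)/def2-SVP//B3LYP-D3(BJ)/def2-SVP in the gas phase, in electronic energy, above the reactant at its lowest located minimum. The remaining level brings a 31.7 kcal/mol barrier at M06-2X/6-31G(d)//B3LYP-D3(BJ)/def2-SVP in the gas phase, in electronic energy, above the reactant at its lowest located minimum.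

The reaction energies take the same order. The step has a 10.3 kcal/mol reaction energy at B3LYP-D3(BJ)/def2-SVP in the gas phase, in electronic energy, between the reactant and the product, each at its lowest located minimum. Next in line stands a 10.3 kcal/mol reaction energy at B3LYP/def2-SVP//B3LYP-D3(BJ)/def2-SVP in the gas phase, in electronic energy, between the reactant and the product, each at its lowest located minimum. Then comes a 7.1 kcal/mol reaction energy at B3LYP/6-31G(d)//B3LYP-D3(BJ)/def2-SVP in the gas phase, in electronic energy, between the reactant and the product, each at its lowest located minimum. The third basis set brings a -2.5 kcal/mol reaction energy at B3LYP-D3(BJ)/def2-TZVP//B3LYP-D3(BJ)/def2-SVP in the gas phase, in electronic energy, between the reactant and the product, each at its lowest located minimum. The different functional brings an 8.9 kcal/mol reaction energy at PBE0-D3(BJ)/def2-SVP//B3LYP-D3(BJ)/def2-SVP in the gas phase, in electronic energy, between the reactant and the product, each at its lowest located minimum. The remaining level brings a 14.4 kcal/mol reaction energy at M06-2X/6-31G(d)//B3LYP-D3(BJ)/def2-SVP in the gas phase, in electronic energy, between the reactant and the product, each at its lowest located minimum. Outside that comparison, ωB97M-V/def2-TZVP, which benchmarks usually find more accurate, gives this step a barrier of 25.5 kcal/mol and a reaction energy of +2.9 kcal/mol on the same geometries. In electronic energy the step is therefore uphill, not downhill. By experiment this kind of rearrangement runs downhill, even where a calculation makes it uphill: in solution, propargylic sulfenates as a rule turn wholly into the allenyl sulfoxides.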